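Question: the ether `C=C(C)OC/C=C/c1cccc(Cl)c1` can pass to the ketone `C=C[C@@H](CC(C)=O)c1cccc(Cl)c1` through a chair or a boat transition state; how high is each barrier, and what distinguishes the two saddle points?

In `C[C:2](=[CH2:4])[O:7][CH2:6]/[CH:1]=[CH:8]/c1cccc(Cl)c1`, C2 carries a methyl group, is double-bonded to the methylene end C4 and is single-bonded to O7. O7 is joined to C6, a methylene carbon, and C6 is joined to C1. C1 is double-bonded to C8, and C8 bears the aryl ring, with its chlorine at the meta position. The double bond C1-C8 is drawn trans.

Drawn with labels, the step is `C[C:2](=[CH2:4])[O:7][CH2:6]/[CH:1]=[CH:8]/c1cccc(Cl)c1>>C[C:2]([CH2:4][C@@H:8](c1cccc(Cl)c1)[CH:1]=[CH2:6])=[O:7]`. C4-C8 forms and O7-C6 breaks. In the same step C2-O7 rises to a double bond and C6-C1 rises to a double bond, while C4-C2 drops to a single bond and C1-C8 drops to a single bond. The product carries a methyl ketone at C2, and C8 is now a stereocentre bearing the aryl ring.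

The fork lies in the name of the path and in nothing else that is drawn: both paths make and break the same bonds, and on both the reacting atoms form a ring of six atoms. On the chair path these atoms lie at the saddle point roughly as in the chair form of cyclohexane, and on the boat path roughly as in its boat form.

The forecaster reasoned that the two allylic fragments would lie staggered in the chair and eclipsed in the boat. It reasoned that the aryl group on C8 would have a comfortable equatorial-like place in the chair and that the methyl group on C2 would add a further contact in the boat. The forecaster argued that nothing in the open chain would force a boat. The forecaster expected that the chair path would have the lower barrier, and it judged that the gap would be clear.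

Unless something else is named, barriers are counted from the reactant at its lowest located minimum and given in electronic energy, in the gas phase, at ωB97M-V/def2-TZVP//B3LYP-D3(BJ)/def2-SVP. On the order of the two paths, the blind forecast that the chair path would have the lower barrier holds: the barrier in electronic energy above the reactant at its lowest located minimum at ωB97M-V/def2-TZVP//B3LYP-D3(BJ)/def2-SVP in the gas phase on the chair path, 32.7 kcal/mol, is lower than that on the boat path, 35.7 kcal/mol. Now the size of the gap. The blind forecast of 5.0 kcal/mol for the gap by which the chair path would lie below the other, both barriers taken in electronic energy above the reactant at its lowest located minimum at ωB97M-V/def2-TZVP//B3LYP-D3(BJ)/def2-SVP in the gas phase, came out 2.0 kcal/mol too large, which counts as a hit.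

Next come the two saddle points, one at a time. Following the chair path to its saddle point, the optimised structure has 2.36 Å for C4-C8 and 1.96 Å for O7-C6 at the chair transition state. On the boat path, the optimised saddle point has 2.44 Å for C4-C8 and 2.01 Å for O7-C6 at the boat transition state.

By bond order is meant the Wiberg bond order in the IAO basis, at B3LYP-D3(BJ)/def2-SVP. How far has each changing bond come? At the chair transition state, C4-C8 is less advanced than O7-C6, and at the boat transition state, C4-C8 is less advanced than O7-C6. Where does each saddle point lie along its path? The transition state is central in both paths. Comparing the two on progress, the two paths are about the same in the share of its change in bond order that C4-C8 has made and the share of its change in bond order that O7-C6 has made, all at the transition state.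

What, then, is the verdict on the energies? In the calculation, the barrier in electronic energy above the reactant at its lowest located minimum at ωB97M-V/def2-TZVP//B3LYP-D3(BJ)/def2-SVP in the gas phase of the boat path lies 3.0 kcal/mol above that of the chair path. The chair path is favoured over the boat path, of the paths computed. Both paths end in `C=C[C@@H](CC(C)=O)c1cccc(Cl)c1`, and the reaction energy in electronic energy between the reactant and the product, each at its lowest located minimum at ωB97M-V/def2-TZVP//B3LYP-D3(BJ)/def2-SVP in the gas phase on the chair path, -17.4 kcal/mol, and that on the boat path, -17.4 kcal/mol, are about the same. For the method of the geometries, the barrier in electronic energy above the reactant at its lowest located minimum at B3LYP-D3(BJ)/def2-SVP in the gas phase on the chair path, 27.5 kcal/mol, is lower than that on the boat path, 29.5 kcal/mol.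

The breaking bond comes next: O7-C6 at the boat transition state, 2.01 Å, is longer than that bond at the chair transition state, 1.96 Å.

Does the forming bond's length at the transition state go along with the barrier here?

In this pair the lower barrier in electronic energy above the reactant at its lowest located minimum at ωB97M-V/def2-TZVP//B3LYP-D3(BJ)/def2-SVP in the gas phase goes with the shorter C4-C8 distance at the transition state.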